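How do I know which number is meant when someone quotes the barrier of this step?

Start with the bonds: in `O=c1o[cH:8][cH:5][cH:9][cH:3]1.CC(=O)[C:2](C)=[CH2:1]>>CC(=O)[C@:2]1(C)[C@H:3]2C(=O)O[C@H:8]([CH:5]=[CH:9]2)[CH2:1]1`, C3-C2 and C8-C1 have to form. C1 is the methylene end of the alkene, and C2 carries the methyl group and the acetyl group. C3 is the ring carbon beside the carbonyl carbon, and C8 is the ring carbon beside the ring oxygen. C2-C1 drops to a single bond. In the ring, C3-C9 and C5-C8 drop to single bonds, and C9-C5 rises to a double bond. In the product, three bridges join C3 and C8: the ester group, the pair C9 and C5, and the pair C2 and C1.

As drawn, from left to right, this step is a Diels-Alder reaction of a 2-pyrone with an alkene.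

Your question has three parts. How high is the climb to the saddle point? How does that height move from one kind of energy to the next? And from which point is it counted?

We need a convention for the energies: the setting, unless another is named: electronic energy, ωB97M-V/def2-TZVP//B3LYP-D3(BJ)/def2-SVP, the gas phase, with a barrier measured from the separated molecules. Here the step has a 17.3 kcal/mol barrier above the separated molecules, in electronic energy at ωB97M-V/def2-TZVP//B3LYP-D3(BJ)/def2-SVP in the gas phase.

That is the bare number, so now we walk through the kinds of energy one at a time. With zero-point energy included, the step has an 18.7 kcal/mol barrier above the separated molecules, in electronic energy with zero-point energy at ωB97M-V/def2-TZVP//B3LYP-D3(BJ)/def2-SVP in the gas phase. Enthalpy is the next kind, and there the step shows an 18.1 kcal/mol barrier above the separated molecules, in enthalpy at ωB97M-V/def2-TZVP//B3LYP-D3(BJ)/def2-SVP in the gas phase.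

The next kind is the one that enters the rate of a step: the work that reaching the transition state costs at constant temperature and pressure.

In its harmonic form, the step carries a 32.5 kcal/mol barrier above the separated molecules, in free energy (harmonic, 1 atm) at ωB97M-V/def2-TZVP//B3LYP-D3(BJ)/def2-SVP in the gas phase. Two further choices belong to this kind of energy: the standard state and the treatment of the low modes. Switching the standard state gives a 30.6 kcal/mol barrier above the separated molecules, in free energy (harmonic, 1 M) at ωB97M-V/def2-TZVP//B3LYP-D3(BJ)/def2-SVP in the gas phase. Grimme's treatment of the low modes gives a 32.7 kcal/mol barrier above the separated molecules, in free energy (low modes after Grimme, 1 atm) at ωB97M-V/def2-TZVP//B3LYP-D3(BJ)/def2-SVP in the gas phase. With both choices made, the calculation arrives at a 30.8 kcal/mol barrier above the separated molecules, in free energy (low modes after Grimme, 1 M) at ωB97M-V/def2-TZVP//B3LYP-D3(BJ)/def2-SVP in the gas phase.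

So far every barrier has been counted from the separated molecules. The same saddle point has a second place to count from. Counted that way, the step has a 23.0 kcal/mol barrier above the complex of the two partners, in electronic energy at ωB97M-V/def2-TZVP//B3LYP-D3(BJ)/def2-SVP in the gas phase. The free energy counted from this complex comes out as a 24.9 kcal/mol barrier above the complex of the two partners, in free energy (low modes after Grimme, 1 M) at ωB97M-V/def2-TZVP//B3LYP-D3(BJ)/def2-SVP in the gas phase.

How far apart do the two zeros lie? Counted from the complex of the two partners the barrier in electronic energy at B3LYP-D3(BJ)/def2-SVP in the gas phase is 8.5 kcal/mol higher than counted from the separated molecules. The depth of the complex is no sharp number here: in a double-zeta basis close partners borrow each other's basis functions, and that lowers both the complex and the transition state by a few kcal/mol against the separated molecules.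

Where does the step lead? The path shows a -14.0 kcal/mol reaction energy between the minima at the two ends of the path, in electronic energy at B3LYP-D3(BJ)/def2-SVP in the gas phase. The step has a -22.1 kcal/mol reaction energy between the minima at the two ends of the path, in electronic energy at ωB97M-V/def2-TZVP//B3LYP-D3(BJ)/def2-SVP in the gas phase.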